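`CC/[CH:4]=[N+:6](\C)[CH2-:7].C[C:1]#[C:5]CO`

Five atoms make the ring in which the bonds change: C4, N6 and C7 from one partner, C1 and C5 from the other. Keeping that ring in view, the reaction as drawn is `CC/[CH:4]=[N+:6](\C)[CH2-:7].C[C:1]#[C:5]CO>>CC[C@H:4]1[N:6](C)[CH2:7][C:5](CO)=[C:1]1C`. As drawn, from left to right, this step is a 1,3-dipolar cycloaddition of an azomethine ylide to an alkyne.

Labels now, they get used all the way down. On the left, C4 carries the ethyl group and one hydrogen. N6 carries the methyl group and the formal positive charge. C7 is a methylene end with the formal negative charge. C4-N6 is drawn double and C7-N6 single. On the alkyne, each carbon of the triple bond holds one substituent: C1 a methyl group, C5 a hydroxymethyl group. C1-C5 is drawn triple.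

On the right, two bonds form, C4-C1 and C7-C5, and nothing is drawn as breaking. C4-N6 drops to a single bond. C1-C5 is drawn double on this side, inside the new five-membered ring. Going round that ring from C4: N6, C7, C5, C1, and back to C4. The methyl-bearing C1 stands next to the ethyl-bearing C4, and the hydroxymethyl-bearing C5 next to C7. The oxygen of the hydroxymethyl group stays outside the ring, as do the carbons of the ethyl group and of both methyl groups. Both formal charges are gone from the drawing, and C4 is a stereocentre there.

Conventions for these notes: unless something else is named, barriers are counted from the complex of the two partners and given in electronic energy, in the gas phase, at B3LYP-D3(BJ)/def2-SVP. Also, bond orders are Wiberg bond orders in the IAO basis and charges are IAO charges.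

Where does the transition state lie? The transition state comes at 26% of the stretch of the path in which the bonds change. The two bonds to watch there are C4-C1 and C7-C5. 26% of the way along the stretch of the path in which the bonds change, the electronic energy at B3LYP-D3(BJ)/def2-SVP in the gas phase lies 2.1 kcal/mol above the complex of the two partners; C4-C1 measures 2.60 Å (bond order 0.16), C7-C5 measures 2.54 Å (0.17).

How high is the barrier? The calculation gives a 2.1 kcal/mol barrier at B3LYP-D3(BJ)/def2-SVP in the gas phase, in electronic energy, above the complex of the two partners. Beside it stands a 2.8 kcal/mol barrier at ωB97M-V/def2-TZVP//B3LYP-D3(BJ)/def2-SVP in the gas phase, in electronic energy, above the complex of the two partners.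

How far have the bond changes come at the transition state? Judged by how far the bond changes have come at the transition state, 16% on average (under 40% early, over 60% late), the transition state is early; the per cent of the stretch says where it lies on the way, which is another measure. The path runs in one stage.

Next stop, the same two bonds again, C4-C1 and C7-C5, with the ring of five atoms still open at both new contacts in the drawing of the left side. 77% of the way along the stretch of the path in which the bonds change, the electronic energy at B3LYP-D3(BJ)/def2-SVP in the gas phase lies 29.3 kcal/mol below the complex of the two partners; C4-C1 measures 1.97 Å (bond order 0.75), C7-C5 measures 1.82 Å (0.81).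

From the point at 77% of that stretch the energy has 47.4 kcal/mol yet to fall to the minimum at the product end of the path. The step has a -76.7 kcal/mol reaction energy at B3LYP-D3(BJ)/def2-SVP in the gas phase, in electronic energy, between the minima at the two ends of the path.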